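Question: how high is the barrier for the cycloaddition of `Brc1ccoc1` with `CO/C=C/C=O`, and what does that figure depend on?

Read the structures as drawn. In `Br[c:1]1[cH:6][cH:4]o[cH:2]1` the ring oxygen is flanked by C2 and C4, and the bromine stands on C1, next to C2. In `CO/[CH:7]=[CH:8]/C=O` the methoxy group stands on C7 and the aldehyde group on C8. C4-C7 forms and C2-C8 forms, giving `CO[C@H:7]1[C@H:8](C=O)[C@H:2]2O[C@@H:4]1[CH:6]=[C:1]2Br`, in which the oxygen bridges C2 and C4. C6-C1 rises to a double bond, while C4-C6, C1-C2 and C7-C8 each drop to a single bond. The reacting atoms make a ring of six at the transition state, which is endo, with the aldehyde carbonyl group s-cis to the C7-C8 double bond.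

The forecaster reasoned that the furan would react sluggishly because it gives up the stabilisation of its ring. It thought the aldehyde group should activate the alkene, but that the methoxy group would partly cancel this. The bromine was expected to make the diene slightly poorer. For the reaction energy, the forecaster argued that the lost ring stabilisation should offset the gain from turning two pi bonds into two sigma bonds.

A convention comes ahead of any energy: barriers are counted from the separated molecules; unless something else is named they are given in electronic energy, in the gas phase, at ωB97M-V/def2-TZVP//B3LYP-D3(BJ)/def2-SVP. For this saddle point the calculation finds a barrier in electronic energy above the separated molecules at ωB97M-V/def2-TZVP//B3LYP-D3(BJ)/def2-SVP in the gas phase that comes to 26.6 kcal/mol. The blind forecast of 20.0 kcal/mol for the barrier in electronic energy above the separated molecules at ωB97M-V/def2-TZVP//B3LYP-D3(BJ)/def2-SVP in the gas phase came out 6.6 kcal/mol too low. The product side shows a reaction energy of -6.0 kcal/mol in electronic energy between the separate, relaxed molecules of the two sides at ωB97M-V/def2-TZVP//B3LYP-D3(BJ)/def2-SVP in the gas phase. On that quantity, the blind forecast of -12.0 kcal/mol for the reaction energy in electronic energy between the separate, relaxed molecules of the two sides at ωB97M-V/def2-TZVP//B3LYP-D3(BJ)/def2-SVP in the gas phase came out 6.0 kcal/mol too low.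

Now the level of theory, with the geometries kept: on the geometries optimised at B3LYP-D3(BJ)/def2-SVP, the saddle point's and those of the minima on both sides, the barrier in electronic energy above the separated molecules in the gas phase comes to 22.4 kcal/mol at B3LYP-D3(BJ)/def2-SVP, 27.3 kcal/mol at B3LYP-D3(BJ)/def2-TZVP, 29.6 kcal/mol at ωB97X-D/def2-TZVP and 26.6 kcal/mol at ωB97M-V/def2-TZVP. Against the geometry's own level, going from B3LYP-D3(BJ)/def2-SVP to B3LYP-D3(BJ)/def2-TZVP//B3LYP-D3(BJ)/def2-SVP, in electronic energy in the gas phase, raises the barrier, counted from the separated molecules, by 4.9 kcal/mol. Likewise, going from B3LYP-D3(BJ)/def2-SVP to ωB97X-D/def2-TZVP//B3LYP-D3(BJ)/def2-SVP, in electronic energy in the gas phase, raises the barrier, counted from the separated molecules, by 7.2 kcal/mol.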